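Here is the step, and you begin with the groups drawn on and next to its reacting atoms: `C[CH:7]=[O:8].C=[N:6][CH:4]=C>>C=[N:6][CH:7](C)[O:8][CH:4]=C`. By its class are meant the steps of two public data sets, computed anew, that share its pattern of bonds formed, broken and changed in order between the same elements.

Take the left side of the arrow. One molecule is acetaldehyde, `C[CH:7]=[O:8]`. Its carbonyl carbon C7 carries a methyl group and a hydrogen, and its oxygen O8 has no other neighbour. The other molecule, `C=[N:6][CH:4]=C`, is an open chain of four heavy atoms with a nitrogen inside it. What does N6 carry? On one side it has a methylene end, joined by a double bond, and on the other side it has C4, joined by a single bond. C4 holds one hydrogen and a double bond to a second methylene end. It is the inner carbon of a vinyl group, and that vinyl group stands on nitrogen.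

Which bonds have to change? Read the labels across the arrow. On the left, N6 is bonded to C4; on the right, C4 stands on O8 and N6 stands on C7. So C4-N6 breaks, O8-C4 forms and C7-N6 forms: two bonds form and one breaks. The carbonyl bond takes part as well: C7-O8 drops to a single bond. At the saddle point, the reacting atoms C7, O8, C4 and N6 form a ring of four atoms.

And the product, `C=[N:6][CH:7](C)[O:8][CH:4]=C`? New in it are C7-N6 and O8-C4. C7 now bears a methyl group, a hydrogen, an oxygen and a nitrogen. O8 is an ether oxygen carrying the vinyl group, and N6 keeps its double bond to the methylene end.

Counted from the separated molecules: electronic energies, gas phase, geometries from B3LYP-D3(BJ)/def2-SVP throughout. Between B3LYP/def2-SVP and B3LYP-D3(BJ)/def2-SVP this step's barrier moves by -4.5 kcal/mol: from 53.9 kcal/mol to 49.4 kcal/mol. For that change the class's median is -5.4 kcal/mol over 121 steps computed alike; eight of ten lie between -7.3 kcal/mol and -4.1 kcal/mol; this step lies inside that span. A next step of this class computed alike: its barrier at B3LYP/def2-SVP plus the class's median, give or take 1.9 kcal/mol, is what to expect at B3LYP-D3(BJ)/def2-SVP: it held in eight of ten or more of these steps. For this step too the sum came within the allowance: 48.5 kcal/mol, 0.9 kcal/mol from its barrier at B3LYP-D3(BJ)/def2-SVP; taken as it is, the barrier at B3LYP/def2-SVP misses that at B3LYP-D3(BJ)/def2-SVP by 4.5 kcal/mol; this step is itself among the 121 steps counted.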